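Let us put the step on the board, `n1([C@@H]([C:1](C)C)c2ccc(cc2)Nc2cc3c(cccc3)cc2)ncnc1.[CH2:6]=[CH:5]C(OC)=O>>c1c2c(ccc(Nc3ccc(cc3)[C@H]([C:1]([CH2:6][CH:5]C(=O)OC)(C)C)n3ncnc3)c2)ccc1`, and read what sits around the labelled atoms. C1 carries the unpaired electron and two methyl groups. Its neighbouring carbon bears a triazole ring and an aryl ring. On the other partner, C5 carries the ester group and C6 is the methylene end of the alkene. One bond forms, C1-C6, and none breaks, while C6-C5 turns into a single bond. In the product, C5 bears the unpaired electron.

In kind, the step is an addition of a carbon radical to an alkene bearing an acceptor group.

Let us hear what the blind forecast made of these structures. The forecaster reasoned that C1 should be electron-rich and the alkene electron-poor, so that charge should flow from radical to alkene and lower the barrier. The forecaster expected the branching next to C1 to raise the barrier. It reasoned that the acrylate should bind to the large substrate through weak contacts, and that part of this binding should be lost in the attacking position. The forecaster expected an early transition state with a long forming bond. It reasoned that the branching at C1 should keep the partners slightly apart.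

Now the geometries. For the alkene carbons we have C6-C5 of length 1.32 Å at the reactant end of the path. The computation yields C1-C6 measuring 2.28 Å in the transition structure and C6-C5 at 1.36 Å in the transition state. The forecast of 2.31 Å for C1-C6 is 0.03 Å longer than the calculated value.

How high is the climb? Barriers start from the partners' complex, in gas-phase electronic energy. The neural network potential OrbMol v2 yielded energies and structures. For our two partners we arrive at a barrier of 7.0 kcal/mol. The blind guess of 8.5 kcal/mol for the barrier lies 1.5 kcal/mol over the calculated value. The barrier starts from a single arrangement and conformer of the partners, and a lower one may exist.

Where does the step come out? We read C1-C6 at 1.56 Å in the path's last minimum and C6-C5 at 1.48 Å at the path's end. For the energy of the whole step we have a reaction energy that comes to -20.2 kcal/mol between the path's two minima. The potential imitates ωB97M-V in def2-TZVPD.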